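`C[C@H:9]([OH:8])[C@H:1](C)[OH:2]`

The ring in which the bonds change holds four reacting atoms at the saddle point, C1, O2, C9 and O8, and the step as drawn is `C[C@H:9]([OH:8])[C@H:1](C)[OH:2]>>C[C@@H:9]([OH:2])[C@@H:1](C)[OH:8]`. The bonds that change in this step: two carbon-oxygen bonds form and two carbon-oxygen bonds break; the members of its class, steps that start from one molecule, drawn from two public data sets and recomputed here, share this pattern. Membership goes by the changing bonds and by which of them share an atom, not by what else the molecule bears; the largest member has 9 non-hydrogen atoms. The reactant is butane-2,3-diol, a chain of four carbons with a hydroxyl group on each of its two inner carbons. C1 and C9 are those inner carbons, and they are bonded to each other. C1 bears a methyl group, a hydrogen and the hydroxyl oxygen O2. C9 bears a methyl group, a hydrogen and the hydroxyl oxygen O8. Each oxygen carries one hydrogen, and the two oxygens share no bond in the drawing. C1 and C9 are both stereocentres. The bond C1-O2 breaks and the bond C9-O8 breaks. The new bond C1-O8 forms and the new bond C9-O2 forms. In the product C1 bears O8 and C9 bears O2, and the stereo mark at each of these carbons is the opposite of the one in the reactant. As drawn, the product is the mirror image of the reactant. B3LYP-D3(BJ)/def2-SVP, gas phase, for energies, geometries and harmonic frequencies alike; in this class one molecule passes through the saddle point, and both barriers count from the minimum at the reactant end of the path. No vibration is ever at rest; what all of them keep at absolute zero is the zero-point energy, and its change enters the barrier. This step's barrier is 85.8 kcal/mol in electronic energy and 82.5 kcal/mol with zero-point energy: a correction of -3.3 kcal/mol. Counted over 127 of the class's steps, the correction has a median of -3.4 kcal/mol; the middle four fifths reach from -4.2 kcal/mol to -2.8 kcal/mol; the step told here lies inside that range. With 3.4 kcal/mol taken off, the electronic barrier met the barrier with zero-point energy within 0.8 kcal/mol in at least four of five counted steps; the same serves for a further step of the class. On this step the rule predicts 82.4 kcal/mol, the calculation finds 82.5 kcal/mol, 0.1 kcal/mol away, inside the margin.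

How often such an estimate holds was counted on some computed cases of the class; for further cases it may hold less often.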